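Two starting molecules, and two ways to join them. One is the sulfine `CC(C)/[CH:7]=[S+:8]/[O-:1]`: C7 carries an isopropyl group and a hydrogen and is doubly bonded to S8, which is drawn with a plus charge and holds O1, drawn with a minus charge. The other is the alkyne `C[C:5]#[C:9]CO`: C5 carries a methyl group, C9 carries a hydroxymethyl group, and a triple bond joins the two. The chain of C7, S8 and O1 has two ends, and the triple bond has two carbons. Any chemist drawing this sees at once that the ends can be matched to the carbons in two ways.

One way, path 2, joins C7 to C9 and O1 to C5: `CC(C)/[CH:7]=[S+:8]/[O-:1].C[C:5]#[C:9]CO>>CC(C)[C@@H:7]1[S:8][O:1][C:5](C)=[C:9]1CO`. Path 2: this sulfine has two forms, and this step starts from the one with the larger group on carbon across from the oxygen; its barrier and reaction energy count from that form alone. The other way, path 1, joins C7 to C5 and O1 to C9: `CC(C)/[CH:7]=[S+:8]/[O-:1].C[C:5]#[C:9]CO>>CC(C)[C@@H:7]1[S:8][O:1][C:9](CO)=[C:5]1C`. Path 1: this sulfine has two forms, and this step starts from the one with the larger group on carbon across from the oxygen; its barrier and reaction energy count from that form alone.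

Either way two bonds form and a five-membered ring closes, made of C7, S8, O1, C5 and C9. C7-S8 drops to a single bond in both products, and the triple bond between C5 and C9 is left as a ring double bond. What changes from one product to the other is the placing of the groups. On path 2, O1 lands on the methyl-bearing carbon C5, and the hydroxymethyl-bearing carbon C9 is bonded to C7. On path 1 the two carbons trade places: O1 lands on C9, with its hydroxymethyl group, and C5, with its methyl group, is bonded to C7. The two products are isomers.

Three things are open for a practical reader. How far has each new bond come at its transition state? How high is each barrier? And where do the two transition states differ?

For the bonds and atoms, bond orders are Wiberg bond orders in the IAO basis and charges are IAO charges, at B3LYP-D3(BJ)/def2-SVP. Take path 2, where the reacting atoms form a ring of five atoms at the transition state. C7-C9 stands at 34% of its change in bond order at the transition state of path 2, and O1-C5 stands at 25% of its change in bond order. Path 1 also has a ring of five reacting atoms at its transition state, with its own pair of new bonds. C7-C5 stands at 40% of its change in bond order at the transition state of path 1, and O1-C9 stands at 23% of its change in bond order. Where do these saddle points lie along their paths? The transition state is early in both paths.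

Now the height of each path. For these energies, the level is ωB97M-V/def2-TZVP//B3LYP-D3(BJ)/def2-SVP in the gas phase, the energies are given in electronic energy and a barrier is counted from the separated molecules, unless something else is named. In the calculation, from path 2 to path 1 the barrier in electronic energy above the separated molecules at ωB97M-V/def2-TZVP//B3LYP-D3(BJ)/def2-SVP in the gas phase goes down by 2.2 kcal/mol, from 21.1 kcal/mol to 18.9 kcal/mol. Path 1 is favoured over path 2, of the paths computed.

Where do the two transition states differ, atom by atom? Start with the oxygen that is making a new bond. The charge on O1 at the transition state of path 2, -0.72 e, and that at the transition state of path 1, -0.74 e, are about the same. Next comes the carbon at the other end of the sulfine chain, where path 2 shows a charge of -0.27 e on C7 at the transition state of path 2. Path 1 shows a charge of -0.25 e on C7 at the transition state of path 1. Then the two alkyne carbons, each named in turn: the one bonding to C7, then the one bonding to O1. Path 2 has a charge of -0.13 e on C9 at the transition state of path 2 and a charge of 0.05 e on C5. In the same order, path 1 has a charge of -0.08 e on C5 at the transition state of path 1 and a charge of 0.03 e on C9.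

And the two ring products, how do they compare in energy? As computed, the reaction energy in electronic energy between the separate, relaxed molecules of the two sides at ωB97M-V/def2-TZVP//B3LYP-D3(BJ)/def2-SVP in the gas phase on path 1, -53.2 kcal/mol, is higher than that on path 2, -55.1 kcal/mol.

What about the method that produced the structures themselves? There, the barrier in electronic energy above the separated molecules at B3LYP-D3(BJ)/def2-SVP in the gas phase on path 1, 6.0 kcal/mol, is lower than that on path 2, 10.7 kcal/mol.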